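`C[C@@H]1[C@@H]2C[C@:7]2([OH:6])[CH2:2]1`

A: The bonds, by label. C2-H6 forms. O6-H6 breaks, and C2-C7 breaks. C7-O6 rises to a double bond. The reactant is `C[C@@H]1[C@@H]2C[C@:7]2([OH:6])[CH2:2]1` and the product is `CC([C@@H]1C[C:7]1=[O:6])[CH3:2]`.

B: Let me read the reactant as drawn. C7 carries the hydroxyl group, O6 with H6 on it. C7 is also a fusion atom shared by a three-membered ring and a four-membered ring. C2 is the methylene group of the four-membered ring next to C7.

A: Yes. When C2-C7 breaks, the four-membered ring opens, and the three-membered ring stays. C2 takes up H6 and ends as a methyl group, so the side chain of the product is an isopropyl group on a cyclopropanone, `CC(C)[C@@H]1CC1=O`.

B: And the reacting atoms are C2, C7, O6 and H6, which make a ring of four atoms at the transition state. What is open, then? How high is the climb? Where on the path does the transition state lie? Do the three bonds change in one stage, and which of them has come further at the top?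

A: Two conventions come in here. For the bonds, the charges are IAO charges and the bond orders are of Wiberg's kind, in the IAO basis. For the energies, unless something else is named, an energy here is an electronic energy at B3LYP-D3(BJ)/def2-SVP in the gas phase, and a barrier is counted from the minimum at the reactant end of the path.

B: Start on the reactant side. Where does H6 stand between O6 and C2, and what length does the ring bond have there?

A: Look at the hydrogen and at the ring bond: 28% into the stretch of the path in which the bonds change, the electronic energy at B3LYP-D3(BJ)/def2-SVP in the gas phase stands at 74.9 kcal/mol above the minimum at the reactant end of the path; C2-H6 is 1.60 Å long (bond order 0.13), O6-H6 is 1.23 Å long (0.42), C2-C7 is 1.86 Å long (0.63).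

B: Now the transition state itself. Where is it?

A: In the calculation, the transition state comes at 35% of the stretch of the path in which the bonds change. By another measure, judged by how far the bond changes have come, the transition state is central.

B: And the state of the bonds there?

A: Two comparisons are settled. O6-H6 is further along than C2-H6 at the transition state. Likewise, at the transition state, C2-C7 is further along than C2-H6.

B: Is there any intermediate or second stage on the way?

A: The computed profile answers that: the path has a single stage.

B: Can you give a marker for each bond along the stretch?

A: For the hydroxyl bond, O6-H6 reaches half of its change at 27% of the stretch of the path in which the bonds change. For the ring bond, C2-C7 reaches half of its change at 35% of that stretch. For the new bond to carbon, C2-H6 reaches half of its change at 47% of that stretch.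

B: Then the height of the top.

A: The path has a barrier in electronic energy above the minimum at the reactant end of the path at B3LYP-D3(BJ)/def2-SVP in the gas phase that comes to 79.2 kcal/mol. A single-point energy on the same geometries yields a barrier in electronic energy above the minimum at the reactant end of the path at ωB97M-V/def2-TZVP//B3LYP-D3(BJ)/def2-SVP in the gas phase that comes to 80.6 kcal/mol.

B: What remains is the product end. There I want to see whether the former H6 sits on C2 as a methyl hydrogen, what distance separates C2 from C7, and where the energy stands.

A: At the end of the stretch the opened chain looks like this: 99% into the stretch of the path in which the bonds change, the electronic energy at B3LYP-D3(BJ)/def2-SVP in the gas phase stands at 26.0 kcal/mol above the minimum at the reactant end of the path; C2-H6 is 1.08 Å long (bond order 0.86), O6-H6 is 1.91 Å long (0.00), C2-C7 is 2.23 Å long (0.05).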